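The forecaster had the drawn structures, the list of bonds that change, the level and the medium to work from; it saw no number from the calculation. The step is drawn as `C[C:6]1=[CH:2][C:7](=O)[C:8]1(C)C>>C[C:6]([CH:2]=[C:7]=O)=[C:8](C)C`. The step drawn here, read from left to right, is an electrocyclic ring opening of a cyclobutenone to a vinylketene.

Read it the way you would read any scheme on a whiteboard. The left-hand molecule is a four-membered ring. Its corners are C6, C2, C7 and C8. C6 carries a methyl group and is double-bonded to C2, C7 is the carbonyl carbon, and C8 carries two methyl groups and is also bonded to C6. On the right the ring is gone: C7-C8 breaks, C7-C2 rises to a double bond, C6-C8 rises to a double bond, and C2-C6 drops to a single bond. That leaves C7 with double bonds to C2 and to oxygen, and C6 with a double bond to C8.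

The forecaster reasoned that the tight angles of the small ring would help drive the opening. It reasoned that the two methyl groups on C8 would stabilize the new tetrasubstituted double bond, and that this would bring the barrier somewhat under that of a bare ring. The forecaster judged that giving up a conjugated enone for a ketene would leave the step close to thermoneutral, and that the transition state should then lie roughly midway along the path. The forecaster pictured C7-C8 stretched at the transition state, with the ketene and the new double bond still unfinished. The forecaster inferred a barrier figure and a C7-C8 length from these points, and it expected a central transition state.

Now to what the calculation holds. Unless something else is named, an energy here is a free energy (harmonic, 1 M) at ωB97M-V/def2-TZVP on geometries from B3LYP-D3(BJ)/def2-SVP in the gas phase, and a barrier is counted from the minimum at the reactant end of the path. The path runs in one stage, through a saddle point with a single imaginary frequency of 485i cm-1. For the ring to open, the calculation asks for a barrier of 30.6 kcal/mol in free energy (harmonic, 1 M) above the minimum at the reactant end of the path at ωB97M-V/def2-TZVP//B3LYP-D3(BJ)/def2-SVP in the gas phase. The blind forecast of 30.0 kcal/mol for the barrier in free energy (harmonic, 1 M) above the minimum at the reactant end of the path at ωB97M-V/def2-TZVP//B3LYP-D3(BJ)/def2-SVP in the gas phase lies 0.6 kcal/mol under the calculated value and counts as a hit. Across the whole step the calculation reports a reaction energy in free energy (harmonic, 1 M) between the minima at the two ends of the path at ωB97M-V/def2-TZVP//B3LYP-D3(BJ)/def2-SVP in the gas phase that comes to 1.9 kcal/mol.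

Next, the bond that breaks. The ring starts out with a C7-C8 distance of 1.57 Å at the reactant end of the path, and the saddle point has a C7-C8 distance of 2.12 Å at the transition state. The forecast of 2.12 Å for C7-C8 is exactly the calculated value and counts as a hit.

A look at the electrons comes next. By bond order is meant the Wiberg bond order in the IAO basis, by charge the IAO charge, at B3LYP-D3(BJ)/def2-SVP. The carbonyl carbon appears as C7 with a charge of 0.37 e at the reactant end of the path and then as C7 with a charge of 0.38 e at the transition state. Its partner across the breaking bond appears as C8 with a charge of -0.01 e at the reactant end of the path and then as C8 with a charge of -0.05 e at the transition state.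

The bonds themselves tell the rest. The breaking bond comes in with a C7-C8 bond order of 0.39, and C7-C8 stands at 59% of its change in bond order. Around the remaining carbons the saddle point has a C7-C2 bond order of 1.37, a C6-C8 bond order of 1.30 and a C2-C6 bond order of 1.36. On where the saddle point lies along the path, the blind forecast that the transition state would be central holds: the transition state is central.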